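What could the forecaster see, and what not? It saw the structures and the bonds that change, and it saw no number of the calculation. The step as drawn is `COC(=O)[C:4]#[N+:6][S-:9].FC(F)(F)[C:5]#[CH:8]>>COC(=O)[c:4]1[n:6][s:9][cH:8][c:5]1C(F)(F)F`. The step drawn here, read from left to right, is a 1,3-dipolar cycloaddition of a nitrile sulfide to an alkyne. Partner A is `COC(=O)[C:4]#[N+:6][S-:9]`, which bears C4, N6 and S9, and partner B is `[CH:8]#[C:5]C(F)(F)F`, which bears C5 and C8. In partner A the chain runs from C4 through N6 to S9, and C4 bears the ester group. In partner B, C5 bears the trifluoromethyl group and C8 bears a hydrogen. Two bonds form, C4-C5 and S9-C8. The product holds a five-membered ring. What has to be known, then, is how high the climb to that ring is and what the saddle point looks like.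

The forecaster reasoned that the step should run strongly downhill. It concluded that the saddle point should be early, with both forming bonds still long. The forecaster thought that the ester group and the trifluoromethyl group would both withdraw electrons, leaving each partner electron-poor. It reasoned that this mismatch should weaken the main orbital interaction and raise the barrier somewhat. The forecaster judged the dipole intrinsically reactive and expected that to hold the barrier in check. Sulfur was expected to bond at a considerably longer separation than carbon, because it was thought large and soft. The forecaster expected both distances at the saddle point to stay far from their final values.

Each of these claims needs a number, and each number needs a stated footing. What follows is electronic energy at ωB97M-V/def2-TZVP on geometries from B3LYP-D3(BJ)/def2-SVP in the gas phase wherever nothing else is named, with each barrier counted from the separated molecules. How much lies between the two ends of the step? The ends are separated by a -97.3 kcal/mol reaction energy in electronic energy between the separate, relaxed molecules of the two sides at ωB97M-V/def2-TZVP//B3LYP-D3(BJ)/def2-SVP in the gas phase.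

What does the climb cost each partner, and how much comes back once they interact? The 10.6 kcal/mol of electronic energy to distort partner A, the 8.5 kcal/mol of electronic energy to distort partner B and the electronic interaction energy of -16.6 kcal/mol between them add up to the barrier of 2.5 kcal/mol in electronic energy above the separated molecules at B3LYP-D3(BJ)/def2-SVP in the gas phase. That settles the make-up of the climb, but what is its height on the footing named above? The calculation arrives at a barrier in electronic energy above the separated molecules at ωB97M-V/def2-TZVP//B3LYP-D3(BJ)/def2-SVP in the gas phase that comes to 6.1 kcal/mol. The blind forecast of 13.0 kcal/mol for the barrier in electronic energy above the separated molecules at ωB97M-V/def2-TZVP//B3LYP-D3(BJ)/def2-SVP in the gas phase was 6.9 kcal/mol too high.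

Which pair of frontier orbitals stands closest? The gap from the HOMO of partner A to the LUMO of partner B at B3LYP-D3(BJ)/def2-SVP, 6.2 eV, is smaller than the gap from the HOMO of partner B to the LUMO of partner A at B3LYP-D3(BJ)/def2-SVP, 6.5 eV.

Is there a true saddle point, and how long are the forming bonds there? The optimised structure carries a single imaginary frequency of 324i cm-1. It has C4-C5 at 2.37 Å at the transition state. The forecast of 2.25 Å for C4-C5 was 0.12 Å too short, which counts as a hit. The bond from sulfur to carbon stands at S9-C8 at 2.71 Å. The forecast of 2.55 Å for S9-C8 was 0.16 Å too short. What are these distances to be measured against? The finished ring has C4-C5 at 1.44 Å at the product end of the path and S9-C8 at 1.72 Å.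

A distance alone says little about the electrons, so the next quantities are bond orders and charges. For these, charges are IAO charges and bond orders are Wiberg bond orders in the IAO basis, at B3LYP-D3(BJ)/def2-SVP. What do the forming bonds amount to at the saddle point? The computed structure has a bond order of 0.21 for C4-C5 at the transition state and a bond order of 0.24 for S9-C8. And the bonds already present in the partners? There the calculation has a bond order of 2.19 for C4-N6 and a bond order of 2.61 for C5-C8.

Which way has charge moved by then? Partner A has given up 0.09 e of charge at the transition state, and partner B has taken up 0.09 e of charge at the transition state.

How far along the whole change does the saddle point stand? C4-C5 has made 17% of its change in bond order at the transition state, and S9-C8 has made 19% of its change in bond order. At the transition state, S9-C8 and C4-C5 are about equally far along. On average the two forming bonds stand at 18% of their change in bond order at the transition state. The blind forecast that the transition state would be early holds: the saddle point is early.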